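`C[N+:6](=[CH2:5])[N-:1]C(=O)c1ccccc1.C[C:7]#[CH:3]>>C[N:6]1[CH2:5][CH:3]=[C:7](C)[N:1]1C(=O)c1ccccc1`

`C[N+:6](=[CH2:5])[N-:1]C(=O)c1ccccc1.CO[C:7]#[CH:3]>>CO[C:7]1=[CH:3][CH2:5][N:6](C)[N:1]1C(=O)c1ccccc1`

The two reactions shown share their class: either one, taken from left to right as drawn, is a 1,3-dipolar cycloaddition of an azomethine imine to an alkyne.

Both the methyl member and the methoxy member start from one and the same azomethine imine, `[CH2:5]=[N+:6](C)[N-:1]C(=O)c1ccccc1`. In it a methylene carbon, C5, is double-bonded to N6, which carries a methyl group and the formal positive charge; N6 is joined to N1, which carries the formal negative charge and a benzoyl group. The partner on the left-hand side is a terminal alkyne in each case, `[CH:3]#[C:7]C` in the methyl member and `[CH:3]#[C:7]OC` in the methoxy member, with a triple bond between C3, the carbon bearing hydrogen, and C7, the carbon bearing the substituent. The right-hand side of each reaction is a single neutral molecule with a five-membered ring that holds both nitrogens side by side. The ring runs N1, N6, C5, C3, C7. Two new bonds appear on that side, C5-C3 and N1-C7. C5-N6 drops to a single bond, and C3-C7 is a double bond there in place of the triple bond. The formal charges on N6 and N1 are gone. One group separates the two members, and it stands on C7: a methyl group in the methyl member, a methoxy group, bound through its oxygen, in the methoxy member. On both sides it sits directly on C7, an atom whose bonds change: on the left-hand side C7 is an alkyne carbon, on the right-hand side a ring carbon joined to N1 and double-bonded to C3.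

The same structures, those optimised in the gas phase, are used in both media; a reaction energy is, for both members, the difference between the separate, relaxed molecules of the two sides, left-hand side subtracted from right-hand side; which member has the lower, that is the more negative, reaction energy is said only for differences above 1.0 kcal/mol; the four reaction energies are electronic energies, computed at B3LYP-D3(BJ)/def2-SVP.

In the gas phase the methyl member shows a reaction energy of -60.0 kcal/mol, the methoxy member one of -65.9 kcal/mol: a difference of 5.9 kcal/mol, and the methoxy member lies lower.

Taken in a conductor-like polarizable continuum model of acetonitrile, the reaction energy is -54.3 kcal/mol in the methyl member's case and -62.4 kcal/mol in the methoxy member's: the methoxy member is lower in reaction energy by 8.1 kcal/mol.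

Run the methoxy member's reaction forwards and the methyl member's backwards, on paper: the energy of that exchange is the methoxy member's reaction energy less the methyl member's.

Between the gas phase and the conductor-like model of acetonitrile the shifts in reaction energy are +5.7 kcal/mol for the methyl member, +3.5 kcal/mol for the methoxy member; that takes the difference from -5.9 kcal/mol to -8.1 kcal/mol: a change of 2.2 kcal/mol.

For this class the count runs over 263 pairs, which draw on 257 reactions: this change of medium shifts a reaction energy by 5.7 kcal/mol and the difference within a pair by 0.6 kcal/mol, median sizes; in eight pairs out of ten the difference changes by at most 1.3 kcal/mol; for the 197 pairs that can be ranked in the gas phase, the ranking in the conductor-like model of acetonitrile is the same in 179, reversed in none and too close to call in 18; the pairs counted for the class include this pair.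

Looking ahead to the next pair of this class, the difference in the conductor-like model of acetonitrile can be put equal to the one in the gas phase, a rule that is off by 1.3 kcal/mol or less eight times out of ten; the ranking is kept in 179 of 197 ranked pairs; one reaction energy alone shifts by 5.7 kcal/mol in the median, at least double the 0.6 kcal/mol of a difference; what is measured is the change of medium, not the error of the continuum model.

This pair: a change of 2.2 kcal/mol in the difference, outside the 1.3 kcal/mol that covers eight pairs in ten; the methoxy member stays the lower member, in the gas phase and in the conductor-like model of acetonitrile.

How often such an estimate holds was counted on some computed cases of the class; for further cases it may hold less often.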